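`[RhH2+:6]<-1<-2(<-[CH2:7]=[CH:5]1[C@@H]([C@H](CN)O)[OH:1])(<-[P:2](c1ccccc1)(c1ccccc1)CCC[P:4]2(c1ccccc1)c1ccccc1)<-[OH:8]C`

H6, a second hydrogen and the side-on pair C5-C7 sit next to Rh6 in this step: `[RhH2+:6]<-1<-2(<-[CH2:7]=[CH:5]1[C@@H]([C@H](CN)O)[OH:1])(<-[P:2](c1ccccc1)(c1ccccc1)CCC[P:4]2(c1ccccc1)c1ccccc1)<-[OH:8]C>>[RhH+:6]<-1(<-[P:2](c2ccccc2)(CCC[P:4]1(c1ccccc1)c1ccccc1)c1ccccc1)(<-[OH:8]C)[C@H:5]([C@H]([OH:1])[C@H](CN)O)[CH3:7]`. What happens here is a hydride shift from a cationic rhodium dihydride to the end carbon of a bound alkene. The ligands of Rh6 at the start include bis(diphenylphosphino)propane and methanol, and the system holds a single positive charge overall, and no counterion was included. Arrows mark atoms through which ligands lend electrons to the metal, and neighbouring carbons with arrows are held side-on as one unit. The origin of the structures and energies is a neural network potential named OrbMol v2. At the start the alkene is already lined up with the bond from Rh6 to H6. C5 carries a chain with the hydroxyl O1 on its first carbon, and a second hydroxyl and an aminomethyl group stand further along it. One arrangement of the ligands was computed.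

The forecast was made from the structures, the kind of step and a remark on the starting form, with no number in hand. It took C7, the terminal methylene, as the receiver of H6 and C5 as the carbon left on Rh6, giving a branched secondary alkyl next to a hydroxyl-bearing carbon. It judged that the cationic, electron-poor metal and the aligned alkene offered little resistance, since the Rh6-H6 bond could tilt toward C7 while the metal kept its overlap with that hydrogen, and it therefore looked for a low barrier. It allowed that the phenyl rings crowding the new alkyl at C5 would push the saddle point up a little, while the flexible chelate and the weakly held methanol left the metal room to move. For the overall energy it set the lost side-on donation and the open site against the new carbon-hydrogen and metal-carbon bonds, with an agostic contact or O1 leaning toward the metal repaying part of the loss, and it settled on a mildly downhill step. It placed the saddle point early to middling, with Rh6-H6 stretched only a little, as the hydrogen stayed firmly attached to the metal at the crossing.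

C7-H6 forms, and Rh6-H6 and Rh6-C7 pass into an agostic contact. Rh6-H6 goes from 1.57 Å through 1.61 Å at the saddle to 1.86 Å, and Rh6-C7 goes from 2.28 Å through 2.24 Å at the saddle to 2.33 Å. The guess for Rh6-H6 at the saddle, 1.68 Å, was 0.07 Å too long. The saddle-point length of C7-H6 is left out, as the method fixes it less well. In the product form C7-H6 comes to 1.18 Å, and at the end H6 and C7 are held by Rh6 in an agostic contact that is not drawn. The angle Rh6-H6-C7 moves from 71° in the reactant form to about 90° at the transition state and to 98° in the product form. C5-C7 is 1.37 Å in the reactant form, 1.42 Å at the saddle and 1.50 Å in the product form, and Rh6-C5 goes from 2.16 Å at the transition state to 2.06 Å in the product form. Rh6-P2 moves from 2.39 Å through 2.34 Å at the transition state to 2.24 Å, and in the reactant form Rh6-P4 is 2.27 Å, at the transition state 2.32 Å, in the product form 2.37 Å. At the saddle point H8···O1 comes to 1.6 Å; it is 1.7 Å in the reactant form and 1.6 Å in the product form.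

OrbMol v2 approximates ωB97M-V/def2-TZVPD; a small network taught at that level on like steps corrected the electronic energies. The electronic energies include no zero-point energy, while a hydrogen moves in this step. Barriers start from the first minimum, in gas-phase electronic energy. The step has an activation barrier of 3.3 kcal/mol. The path began from a single initial conformer. The forecast of 7.0 kcal/mol for the barrier ended up 3.7 kcal/mol too high. Counted from the start, the final form is 2.9 kcal/mol lower, which leaves a return barrier of 6.2 kcal/mol. For the end minus the start the guess stood at -4.0 kcal/mol, 1.1 kcal/mol too low.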